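At the reactant end of the path, before any bond has started to change, the step as drawn runs `CC(=O)OC[C@:2]12[CH:7]=[CH:1][C@H:9]([CH2:5][CH2:6]1)[C:11](C#N)=[C:3]2C#N>>CC(=O)OC[c:2]1[cH:7][cH:1][cH:9][c:11](C#N)[c:3]1C#N.[CH2:5]=[CH2:6]`. The step drawn here, read from left to right, is a retro-Diels-Alder loss of an alkene from a bicyclooctadiene to an arene.

I read a cage on the page the plain way: find the two bridgeheads, then walk the bridges. The bridgeheads are C2 and C9, and three bridges of two carbons each connect them. One bridge is C7 and C1, joined by a double bond, with one hydrogen on each carbon. A second is C3 and C11, also joined by a double bond, and each of these carbons bears a cyano group. The third is C5 and C6, two methylene carbons with nothing else on them; C6 is bonded to C2 and C5 is bonded to C9.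

The two bridgeheads are different. C9 carries one hydrogen. C2 carries no hydrogen: its fourth bond goes to a methylene carbon that bears the oxygen of an acetate ester, an acetoxymethyl group. C2 is also bonded to C3, so one cyano group stands on the carbon next to the substituted bridgehead. The other cyano group, on C11, stands next to C9.

Now the changes. Two bonds break, C2-C6 and C9-C5, and the saturated bridge leaves as one unit. C5 and C6 become ethylene, and C5-C6 rises to a double bond. No two atoms that start apart end up bonded. What stays behind is the six-membered ring of C2, C7, C1, C9, C11 and C3, which is a benzene ring in the product. Around that ring, C2-C7, C2-C3, C1-C9 and C9-C11, drawn single in the reactant, gain double-bond character, while C7-C1 and C11-C3, drawn double in the reactant, end up as ring bonds of the arene. The acetoxymethyl group stays on C2 and the cyano groups stay on C3 and C11, on three neighbouring ring carbons. C7, C1 and C9 keep one hydrogen each.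

How far have C2-C6 and C9-C5 come at the saddle point?

A bond's progress is the share made of its change in Wiberg bond order from end to end of the path; the energies, electronic, in the gas phase, at B3LYP-D3(BJ)/def2-SVP, count from the minimum at the reactant end of the path. The step has a barrier of 29.6 kcal/mol and a reaction energy of -4.7 kcal/mol. The saddle point has C2-C6 at 2.14 Å (bond order 0.44) and C9-C5 at 2.09 Å (bond order 0.47). The 43 steps of its class, computed alike, have a median of 50% for how far the two breaking bonds have come at the saddle point, and eight of ten lie between 49% and 50%; here it is 52% on the mean: this step lies over the upper end of that span. These steps split at their median reaction energy, -10.3 kcal/mol: the more downhill half has its saddle points at a median of 49%, the other half at 50%: within a point of each other: in this class the two halves do not part; this step is of the less downhill half. Three classes computed alike, in the order of their median reaction energies, each with that median and with the median of how far the bonds have come at its saddle points: 405 steps of the kind a 1,3-dipolar cycloaddition of a sulfine (a thiocarbonyl oxide) to an alkyne: -57.5 kcal/mol, 30%; this step's own class, 43 steps: -10.3 kcal/mol, 50%; 42 steps of the kind a Chugaev elimination: +2.6 kcal/mol, 45%. Eight of ten or more of the steps of this step's class keep within one point of its median; allow for as much on a next step of the class. At the more reliable ωB97M-V/def2-TZVP the median reaction energy for the 1,3-dipolar cycloaddition of a sulfine to an alkyne would be about -50 kcal/mol in place of -57.5 kcal/mol.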